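Question: which bonds change in `C[C:7]#[N+:4][N-:3][C:2](c1cccnc1)=[C:5](C)[CH3:8]>>C/[CH:7]=[N:4]/[N:3]=[C:2](/c1cccnc1)[C:5](C)=[CH2:8]`, and what is the barrier of this step?

The bond to be made is H8-C7, and the bond to be broken is H8-C8. As drawn, from left to right, this step is a [1,6] shift of hydrogen from a methyl group, cis to the dipole on the far carbon of the vinyl group, to the nitrile carbon of an N-vinyl nitrile imine, giving an azine. This shift is one of two rival steps of this nitrile imine, and this calculation does not show it to beat the other, ring closure to a 4H-pyrazole.

In the reactant, C7 carries a methyl group and is triply bonded to N4, which bears the formal positive charge. N4 is joined to N3, which bears the formal negative charge. N3 is bonded to C2, and C2 carries a pyridine ring, attached at the ring carbon meta to the ring nitrogen. C2 is double-bonded to C5, and C5 carries two methyl groups. C8 is the carbon of one of them, and H8 is one of its three hydrogens. C7 bears no hydrogen in the reactant. The atoms C8, C5, C2, N3, N4 and C7 lie in one open chain, with C8 and C7 at its two ends. The product has no formal charges. C7 now bears the former H8 beside its methyl group, and N4-C7 is a double bond. C2-N3 rises to a double bond, C5-C2 drops to a single bond, and C8-C5 rises to a double bond, which makes C8 a methylene end on C5.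

Electronic energies in the gas phase, barriers from the reactant at its lowest located minimum; both levels on geometries from B3LYP-D3(BJ)/def2-SVP. Between B3LYP-D3(BJ)/def2-SVP and B3LYP-D3(BJ)/def2-TZVP this step's barrier moves by +0.7 kcal/mol: from 22.6 kcal/mol to 23.3 kcal/mol. The median move among 99 steps of its class computed alike is +0.5 kcal/mol; eight of ten of those steps lie between +0.3 kcal/mol and +1.0 kcal/mol: this step lies inside that span. A small median move, +0.5 kcal/mol: the allowance is what to mind; for a next step computed alike expect the barrier at B3LYP-D3(BJ)/def2-TZVP within 0.5 kcal/mol of its barrier at B3LYP-D3(BJ)/def2-SVP plus the class's median: in eight of ten cases or more a counted step stayed within the allowance. Left as they are, this step's two barriers are 0.7 kcal/mol apart; the sum with the median is 23.1 kcal/mol, 0.2 kcal/mol the distance left: within the allowance. None of the 99 steps counted is this step.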